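Which bonds have to be made and broken, by their atom labels, in this reaction: `COc1ccc([S@:7](=[O:2])[S:6][CH3:8])cc1>>COc1ccc([S:7][OH:2])cc1.[S:6]=[CH2:8]`?

As drawn, from left to right, this step is a syn elimination of a thiosulfinate over five centres, giving a thiocarbonyl compound and a sulfenic acid.

H8-O2 forms, while H8-C8 and S6-S7 break. H8 passes from C8 to O2. C8-S6 rises to a double bond.

What is the molecule on the left? The reactant, `COc1ccc([S@:7](=[O:2])[S:6][CH3:8])cc1`, is a benzene ring with a methoxy group and, para to it, the sulfinyl sulfur S7. S7 holds O2 by a double bond and S6 by a single bond. S6 carries C8, a methyl carbon, and H8 is one of its three hydrogens.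

What are the two molecules on the right? In the sulfenic acid, `COc1ccc([S:7][OH:2])cc1`, S7 has a single bond to O2, and O2 carries the former H8. The thiocarbonyl compound, `[CH2:8]=[S:6]`, consists of S6 and C8, with two hydrogens on C8.

What else sits at the reacting atoms? C8 carries no carbon substituent. S7 is drawn as a stereocentre in the reactant, with the ring as its third partner; in the sulfenic acid it has two partners and no drawn stereocentre.

Both levels are run on one set of geometries, from B3LYP-D3(BJ)/def2-SVP; the comparison is of electronic energies in the gas phase; each reaction energy is taken between the separate, relaxed molecules of the two sides.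

This step's reaction energy reads 26.4 kcal/mol at M06-2X/def2-TZVP and 27.8 kcal/mol at ωB97M-V/def2-TZVP: the reaction energy shifts by +1.4 kcal/mol.

Within the class, over 83 counted steps, the shift has a median of +1.5 kcal/mol, eight of ten from +0.9 kcal/mol to +2.0 kcal/mol; this step is among those counted and lies inside that span.

As to a further step of the class, its reaction energy at M06-2X/def2-TZVP plus 1.5 kcal/mol stands for the one at ωB97M-V/def2-TZVP, with a margin of 0.6 kcal/mol, as far as that span reaches from the median; what the margin covers is the shift's spread among the counted steps, not the error of either level.

On this step: 26.4 kcal/mol plus 1.5 kcal/mol gives 27.9 kcal/mol; at ωB97M-V/def2-TZVP the calculation gives 27.8 kcal/mol; the two values lie 0.1 kcal/mol apart, inside the margin.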